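`COC(=O)C[C:5]#[N+:3][S-:2].CS/[CH:4]=[CH:7]/C>>COC(=O)C[C:5]1=[N:3][S:2][C@@H:7](C)[C@@H:4]1SC`

`COC(=O)C[C:5]#[N+:3][S-:2].C/[CH:7]=[CH:4]/C=O>>COC(=O)C[C:5]1=[N:3][S:2][C@@H:7](C)[C@@H:4]1C=O`

The pair shown is made of two reactions of a single class: from left to right as drawn, a 1,3-dipolar cycloaddition of a nitrile sulfide to an alkene each time.

One group is changed between the two reactions: the methylthio member has a methylthio group on C4 where the formyl member has a formyl group. In each reaction the left-hand side holds two molecules. One is the same in both: a nitrile sulfide with the chain C5, N3, S2, and on C5 a methylene carbon that carries the methyl ester group. The other is an alkene with the double bond C4-C7, a methyl group on C7 and the changed group on C4. The right-hand side holds one molecule, a ring. That ring has five members. Two bonds stand on the right-hand side that the left-hand side lacks: C5-C4 and S2-C7. The triple bond C5-N3 of the left-hand side is drawn as a double bond on the right, and the double bond C4-C7 drops to a single bond. The positive charge on N3 and the negative charge on S2 are gone. In the methylthio member the sulfur of the group is bonded directly to C4; in the formyl member the carbonyl carbon is. On each side of each reaction the group sits on C4 itself, an atom whose bonds change.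

Lower means further towards the negative; at 1.0 kcal/mol or less apart, two reaction energies are too close to call; structures are not part of the comparison: reactants and products are those of B3LYP-D3(BJ)/def2-SVP, and so are the harmonic frequencies; either member's reaction energy is a difference between the separate, relaxed molecules of the two sides: right-hand side less left-hand side; what is compared throughout is the reaction energy at B3LYP-D3(BJ)/def2-SVP in the gas phase; in the free energies the temperature is 298.15 K and each molecule is an ideal gas at 1 atm; where two molecules become one, the free motion of two is traded for vibration in one, and the entropy so lost puts the reaction energy in free energy above the electronic one.

For the reaction energy in electronic energy the calculation returns -49.5 kcal/mol for the methylthio member and -43.1 kcal/mol for the formyl member; the difference comes to 6.4 kcal/mol, and the lower value belongs to the methylthio member.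

In free energy the methylthio member shows a reaction energy of -31.2 kcal/mol, the formyl member one of -25.6 kcal/mol; the two differ by 5.6 kcal/mol, with the methylthio member the lower.

Subtracting the methylthio member's reaction energy from the formyl member's gives the energy of a formal exchange: the formyl member's reaction forwards, the methylthio member's backwards.

The shifts from electronic energy to free energy are +18.3 kcal/mol (the methylthio member) and +17.5 kcal/mol (the formyl member): the difference goes from +6.4 kcal/mol to +5.6 kcal/mol, a change of 0.8 kcal/mol.

From 621 reactions of this class 1,131 pairs were formed and counted: the median sizes are 17.4 kcal/mol for the shift of a reaction energy and 0.7 kcal/mol for the change of a difference; in eight pairs out of ten the change stays at 1.4 kcal/mol or less; of 879 pairs with a lower member in electronic energy, that member is still the lower in free energy in 802, the other one in none, and the call is too close in 77; this pair was itself counted.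

On a further pair from this class, the difference in electronic energy serves as the estimate in free energy, to within 1.4 kcal/mol eight times out of ten; the lower member stays the lower in 802 of 879 pairs that can be ranked; the 0.7 kcal/mol of a difference compares with 17.4 kcal/mol for a reaction energy on its own: at least double; whether the harmonic treatment is right in itself, these counts do not say.

The rule, applied to this pair, misses by 0.8 kcal/mol, within the 1.4 kcal/mol allowed; the ranking is the same both times: the methylthio member lies lower in electronic energy and in free energy.

How often such an estimate holds was counted on some computed cases of the class; for further cases it may hold less often.

With the geometries unchanged, a better level, ωB97M-V/def2-TZVP, gives electronic reaction energies of -55.6 kcal/mol for the methylthio member and -50.3 kcal/mol for the formyl member.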